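The bonds that have to break in `CC(C)(C)[C:2]1=[C:7](Cl)[CH2:6][N:9]=[N:1][CH2:5]1>>CC(C)(C)[C:2]([C:7](Cl)=[CH2:6])=[CH2:5].[N:9]#[N:1]` are C6-N9 and C5-N1. As drawn, from left to right, this step is a retro-Diels-Alder loss of dinitrogen from a 3,6-dihydropyridazine to a diene. The reactant is a six-membered ring, read round as C2, C7, C6, N9, N1, C5, with a carbon-carbon double bond between C2 and C7 and a nitrogen-nitrogen double bond between N9 and N1. C5 and C6 are methylene carbons, each bonded to one ring nitrogen: C5 to N1 and C6 to N9. C2 bears a tert-butyl group and C7 a chlorine atom, so the two ends of the carbon-carbon double bond carry different substituents, and the two bonds that break stand on carbons with different neighbours: C5 is attached to C2, and C6 to C7. The ring opens into two molecules. One is dinitrogen, in which N1-N9 rises to a triple bond. The other is the open-chain diene, in which C6-C7 rises to a double bond, C2-C5 rises to a double bond, and C7-C2 drops to a single bond. The zero of every barrier is the reactant at its lowest located minimum; the level is B3LYP-D3(BJ)/def2-SVP throughout, and the kind of energy is electronic; the structures are the gas-phase ones throughout, and a solvent model is laid on them in single-point calculations. For this step the calculation gives a barrier of 11.5 kcal/mol in the gas phase and of 12.6 kcal/mol in a conductor-like polarizable continuum model of toluene, a shift of +1.1 kcal/mol with the change of medium. With 345 steps of this class counted, eight of ten shifts lie from +0.5 kcal/mol to +1.2 kcal/mol, around a median of +1.0 kcal/mol; this step is one of the counted; it lies within that span. If a further step of this class is in question, add 1.0 kcal/mol to the value in the gas phase, and the result estimates that step's barrier in the conductor-like model of toluene; the margin that goes with the estimate is 0.5 kcal/mol (so far does the span reach from its median); the margin speaks of the shift alone and leaves open whether the continuum model is right. This step's barrier by the rule is 11.5 kcal/mol plus 1.0 kcal/mol, which is 12.5 kcal/mol; in the conductor-like model of toluene the calculation finds 12.6 kcal/mol, so that 0.1 kcal/mol lies between the two, inside the margin; the barrier in the gas phase, left as it is, lies 1.1 kcal/mol from the value computed in the conductor-like model of toluene.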